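`Fc1ccc([C:9]2=[CH:5][C@@H:7]([B:6]3OCCO3)[CH:8]=[CH:2]2)cc1`

A: Start with the drawing. B6 sits on C7, a ring carbon with one hydrogen, and C7 has C5 and C8 as ring neighbours. The boron carries the two oxygens of a cyclic ester. The fluorophenyl group stands on C9, which is bonded to C5 and C2. The whole step reads `Fc1ccc([C:9]2=[CH:5][C@@H:7]([B:6]3OCCO3)[CH:8]=[CH:2]2)cc1>>Fc1ccc([C:9]2=[CH:2][C@H:8]([B:6]3OCCO3)[CH:7]=[CH:5]2)cc1`.

B: Which bonds change?

A: B6-C8 forms and B6-C7 breaks. C7-C5 rises to a double bond, C2-C9 rises to a double bond, C8-C2 drops to a single bond and C9-C5 drops to a single bond. The step drawn here, read from left to right, is a [1,5]-sigmatropic shift of a boryl group around a cyclopentadiene ring. The two sides of this step are mirror images of one molecule, which a drawing without stereo marks does not show: the step is degenerate.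

B: What would one forecast from the structures alone?

A: The forecaster reasoned that the empty p orbital on boron could engage C7 and C8 at once in a bridged transition state. The forecaster thought the ring would have to pucker to let boron bridge. The forecaster argued that oxygen lone pairs should reduce the acceptor ability of boron. The forecaster expected these two features to raise the barrier.

B: And the two ends of the step?

A: The forecaster reasoned that reactant and product differ only in which ring carbon carries boron. The forecaster expected a thermoneutral step for that reason.

B: How high is the barrier, then?

A: Here the level is ωB97M-V/def2-TZVP//B3LYP-D3(BJ)/def2-SVP in the gas phase, energies are told in electronic energy and a barrier is measured from the reactant at its lowest located minimum, save where something else is named. The calculation gives a barrier of 13.6 kcal/mol at ωB97M-V/def2-TZVP//B3LYP-D3(BJ)/def2-SVP in the gas phase, in electronic energy, above the reactant at its lowest located minimum. The blind forecast of 22.0 kcal/mol for the barrier in electronic energy above the reactant at its lowest located minimum at ωB97M-V/def2-TZVP//B3LYP-D3(BJ)/def2-SVP in the gas phase was 8.4 kcal/mol too high.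

B: Does the starting point of the count matter? The minimum at the end of the path is a zero of its own.

A: From that zero the computed value is a barrier of 13.6 kcal/mol at ωB97M-V/def2-TZVP//B3LYP-D3(BJ)/def2-SVP in the gas phase, in electronic energy, above the minimum at the reactant end of the path.

B: Now keep the geometries and change the method.

A: With the saddle point and the minima on both sides kept as optimised at B3LYP-D3(BJ)/def2-SVP, the barrier in electronic energy above the reactant at its lowest located minimum in the gas phase comes to 13.5 kcal/mol at B3LYP-D3(BJ)/def2-SVP, 15.2 kcal/mol at B3LYP-D3(BJ)/def2-TZVP, 11.4 kcal/mol at M06-2X/6-31G(d), 12.9 kcal/mol at ωB97X-D/def2-SVP and 13.6 kcal/mol at ωB97M-V/def2-TZVP.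

B: Take them one at a time against the level of the geometry.

A: First, in electronic energy in the gas phase, the change from B3LYP-D3(BJ)/def2-SVP to B3LYP-D3(BJ)/def2-TZVP//B3LYP-D3(BJ)/def2-SVP raises the barrier, counted from the reactant at its lowest located minimum, by 1.7 kcal/mol. Next, in electronic energy in the gas phase, the change from B3LYP-D3(BJ)/def2-SVP to M06-2X/6-31G(d)//B3LYP-D3(BJ)/def2-SVP lowers the barrier, counted from the reactant at its lowest located minimum, by 2.1 kcal/mol. Then, in electronic energy in the gas phase, the change from B3LYP-D3(BJ)/def2-SVP to ωB97X-D/def2-SVP//B3LYP-D3(BJ)/def2-SVP moves the barrier, counted from the reactant at its lowest located minimum, by 0.6 kcal/mol: the two values count as about the same.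

B: And a continuum around the molecule?

A: Four settings come into it. First, going from the gas phase to a conductor-like polarizable continuum model of acetonitrile at B3LYP-D3(BJ)/def2-SVP, in electronic energy, moves the barrier, counted from the reactant at its lowest located minimum, by 0.1 kcal/mol: the two values count as about the same. Next, going from the gas phase to the SMD (solvation model based on density) continuum model of acetonitrile at B3LYP-D3(BJ)/def2-SVP, in electronic energy, moves the barrier, counted from the reactant at its lowest located minimum, by 0.3 kcal/mol: the two values count as about the same. Then, going from the gas phase to a conductor-like polarizable continuum model of toluene at B3LYP-D3(BJ)/def2-SVP, in electronic energy, moves the barrier, counted from the reactant at its lowest located minimum, by 0.1 kcal/mol: the two values count as about the same. Last, going from the gas phase to the SMD (solvation model based on density) continuum model of toluene at B3LYP-D3(BJ)/def2-SVP, in electronic energy, moves the barrier, counted from the reactant at its lowest located minimum, by 0.2 kcal/mol: the two values count as about the same.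

B: Where does the step lead?

A: The step has a reaction energy of 0.0 kcal/mol at ωB97M-V/def2-TZVP//B3LYP-D3(BJ)/def2-SVP in the gas phase, in electronic energy, between the reactant and the product, each at its lowest located minimum. The blind forecast of 0.0 kcal/mol for the reaction energy in electronic energy between the reactant and the product, each at its lowest located minimum at ωB97M-V/def2-TZVP//B3LYP-D3(BJ)/def2-SVP in the gas phase was exactly right, which counts as a hit. Its path also carries a reaction energy of 0.2 kcal/mol at ωB97M-V/def2-TZVP//B3LYP-D3(BJ)/def2-SVP in the gas phase, in electronic energy, between the minima at the two ends of the path. It carries as well a reaction energy of 0.1 kcal/mol at B3LYP-D3(BJ)/def2-SVP in the gas phase, in electronic energy, between the minima at the two ends of the path.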